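What can be said before any calculation? Only what is drawn, so the drawing comes first. The ring `C[C:4]1=[CH:7][CH2:5][C:8](=[O:6])[C@@H:3]1C` has five members: C3, C4, C7, C5 and C8. C8 carries the carbonyl oxygen O6 and is bonded to the ring carbons C3 and C5. C3 holds a methyl group and a hydrogen, and it is the one stereocentre of the ring. C5 is a methylene carbon with two hydrogens. C4 stands next to C3, carries a methyl group of its own and is joined to C7 by a double bond. C7 holds one hydrogen. The other starting structure, `C[C:4]1=[CH:7][CH2:5][C:8](=[O:6])[C@H:3]1C`, has the same connections and the opposite drawn configuration at C3. The two are mirror images, and either enantiomer can take either of the paths described below.

What has to happen to these atoms? C5-C8 breaks and C3-C8 breaks. C5-C7 rises to a double bond, C4-C3 rises to a double bond, and C7-C4 drops to a single bond. C8-O6 is drawn as a triple bond on the product side, in carbon monoxide, `[C-]#[O+]`. C5, C7, C4 and C3 remain as a chain with the two methyl groups on C4 and C3.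

Where, then, is the fork? Both paths have this same list of bonds. They part in the arrangement about C4-C3, which gives the Z-alkene `C=C/C(C)=C\C` on one path and the E-alkene `C=C/C(C)=C/C` on the other. What is still unknown is how high each saddle point lies and what, if anything, sets the two apart.

What should one look for in the two transition states? The forecaster pictured the C3 methyl group turning as the ring opens. It reasoned, mistakenly, that the E-alkene path would swing that methyl group inward into the tight pocket of the forming diene; in the E-alkene that methyl group is trans to the vinyl group and so points outward. It reasoned, again mistakenly, that the Z-alkene path would send the group outward and would pay with two methyl groups cis across C4-C3; in the Z-alkene the group points inward and the two methyl groups are trans. The forecaster judged that the inward turn would be penalised the more heavily of the two. The forecaster expected that the Z-alkene path would have the lower barrier, and it guessed a size for the gap.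

Barriers are counted from the reactant at its lowest located minimum; unless something else is named they are given in electronic energy, in the gas phase, at ωB97M-V/def2-TZVP//B3LYP-D3(BJ)/def2-SVP. The blind forecast that the Z-alkene path would have the lower barrier does not hold: the barrier in electronic energy above the reactant at its lowest located minimum at ωB97M-V/def2-TZVP//B3LYP-D3(BJ)/def2-SVP in the gas phase on the Z-alkene path, 60.8 kcal/mol, is higher than that on the E-alkene path, 55.9 kcal/mol. As to size, the blind forecast of 3.0 kcal/mol for the gap by which the Z-alkene path would lie below the other, both barriers taken in electronic energy above the reactant at its lowest located minimum at ωB97M-V/def2-TZVP//B3LYP-D3(BJ)/def2-SVP in the gas phase, came out 7.9 kcal/mol too large.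

Which path do the computed barriers single out? The E-alkene path is favoured over the Z-alkene path, of the paths computed. In numbers, the barrier in electronic energy above the reactant at its lowest located minimum at ωB97M-V/def2-TZVP//B3LYP-D3(BJ)/def2-SVP in the gas phase of the E-alkene path lies 4.9 kcal/mol below that of the Z-alkene path.

A sceptic asks next where such a gap could come from. Are the two products already apart in energy? The reaction energy in electronic energy between the separate, relaxed molecules of the two sides at ωB97M-V/def2-TZVP//B3LYP-D3(BJ)/def2-SVP in the gas phase on the Z-alkene path, 25.7 kcal/mol, and that on the E-alkene path, 25.2 kcal/mol, are about the same.

Next come the saddle points themselves, and for them the bond orders are of Wiberg's kind, in the IAO basis and the charges are IAO charges, at B3LYP-D3(BJ)/def2-SVP. How much of the change in C5-C8 and C3-C8 has taken place at each saddle point, and what do the charges on C5, C3 and C8 look like there? The two paths are about the same in the mean share of their change in bond order that the two breaking bonds have made, the charge on C5, the charge on C3 and the charge on C8, all at the transition state.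

Does any measure of the two structures differ? One does: the synchronicity at the E-alkene transition state, 1.00, is larger than that at the Z-alkene transition state, 0.94. For the two breaking bonds of that path, at the E-alkene transition state, C5-C8 and C3-C8 are about equally far along.

One check remains, on how far the gap hangs on the method behind the energies. For comparison, the barrier in electronic energy above the reactant at its lowest located minimum at B3LYP-D3(BJ)/def2-SVP in the gas phase on the E-alkene path, 53.1 kcal/mol, is lower than that on the Z-alkene path, 57.7 kcal/mol.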